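Start with what the drawing alone can vouch for. In `CCC=[C:8]=[O:2]` an ethyl group sits on the carbon next to C8, and C8 carries O2 through a double bond. In `O=[C:3]=[CH:6]C(F)(F)F` a trifluoromethyl group and a hydrogen sit on C6, and C6 is joined by a double bond to C3, which holds an oxygen of its own. What has to change for these two molecules to become `CC/C=[C:8]1/[O:2][C:3](=O)[C@H:6]1C(F)(F)F`? Reading the two sides against each other, two bonds form: C6-C8 is a new bond and C3-O2 is a new bond. C6-C3 drops to a single bond, and C8-O2 drops to a single bond. The drawn product holds a four-membered ring, and the trifluoromethyl group stays on its carbon.

The step drawn here, read from left to right, is a [2+2] cycloaddition of two ketenes to a 4-alkylidene beta-lactone (the diketene type).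

The drawing stops there. How high is the barrier of this step, and what lies between its two sides? A sceptic asks one thing more: how much does each answer depend on the level that supplies it? To ask that fairly, the structures have to stay put. The saddle point and the minima on both sides were optimised at B3LYP-D3(BJ)/def2-SVP, and each further level is a single point on those geometries.

For the energies, what follows is electronic energy at B3LYP-D3(BJ)/def2-SVP in the gas phase wherever nothing else is named, with each barrier counted from the separated molecules. The step has to pass a barrier of 25.7 kcal/mol in electronic energy above the separated molecules at B3LYP-D3(BJ)/def2-SVP in the gas phase. Between its two sides lies a -30.3 kcal/mol reaction energy in electronic energy between the separate, relaxed molecules of the two sides at B3LYP-D3(BJ)/def2-SVP in the gas phase.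

What happens when only the basis set is exchanged? One case is B3LYP-D3(BJ)/6-31G(d), and a single point there brings a barrier of 24.0 kcal/mol in electronic energy above the separated molecules at B3LYP-D3(BJ)/6-31G(d)//B3LYP-D3(BJ)/def2-SVP in the gas phase. The two sides then stand at a -32.2 kcal/mol reaction energy in electronic energy between the separate, relaxed molecules of the two sides at B3LYP-D3(BJ)/6-31G(d)//B3LYP-D3(BJ)/def2-SVP in the gas phase. Set against B3LYP-D3(BJ)/def2-SVP, B3LYP-D3(BJ)/6-31G(d)//B3LYP-D3(BJ)/def2-SVP lowers the barrier, counted from the separated molecules, by 1.7 kcal/mol, both in electronic energy in the gas phase.

Does another basis set shift the number in the same direction? One case cannot answer that, so the next single point has to be looked at on its own. The calculation arrives at a barrier of 30.5 kcal/mol in electronic energy above the separated molecules at B3LYP-D3(BJ)/def2-TZVP//B3LYP-D3(BJ)/def2-SVP in the gas phase. For the two sides it has a -22.2 kcal/mol reaction energy in electronic energy between the separate, relaxed molecules of the two sides at B3LYP-D3(BJ)/def2-TZVP//B3LYP-D3(BJ)/def2-SVP in the gas phase. Set against B3LYP-D3(BJ)/def2-SVP, B3LYP-D3(BJ)/def2-TZVP//B3LYP-D3(BJ)/def2-SVP raises the barrier, counted from the separated molecules, by 4.8 kcal/mol, both in electronic energy in the gas phase.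

One test is still open: what happens when the basis set of the geometry's own level stays and the other part of the level's name is exchanged? That single point yields a barrier of 23.0 kcal/mol in electronic energy above the separated molecules at PBE0-D3(BJ)/def2-SVP//B3LYP-D3(BJ)/def2-SVP in the gas phase. Its value for the two sides is a -37.5 kcal/mol reaction energy in electronic energy between the separate, relaxed molecules of the two sides at PBE0-D3(BJ)/def2-SVP//B3LYP-D3(BJ)/def2-SVP in the gas phase. Set against B3LYP-D3(BJ)/def2-SVP, PBE0-D3(BJ)/def2-SVP//B3LYP-D3(BJ)/def2-SVP lowers the barrier, counted from the separated molecules, by 2.7 kcal/mol, both in electronic energy in the gas phase. Outside that comparison, ωB97M-V/def2-TZVP, which benchmarks usually find more accurate, gives this step a reaction energy of -29.0 kcal/mol on the same geometries. ωB97M-V/def2-TZVP also gives this step a barrier of 30.9 kcal/mol, though there it is not clearly the better level.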